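Start with the groups on the reacting atoms, as drawn: `CC(=O)c1ccc([C:2](=O)[O:7]/[CH:1]=[CH:6]\[C:3](C)=[O:9])cc1>>CC(=O)c1ccc([C:2](=O)[O:9]/[C:3](C)=[CH:6]\[CH:1]=[O:7])cc1`. The step drawn here, read from left to right, is a 1,5-shift of an acyl group between the two oxygens of an enol ester of a 1,3-dicarbonyl compound.

What do you see in the reactant? Take C2: it is the carbonyl carbon of an ester, and it bears its own carbonyl oxygen, a benzene ring and O7. That ring carries an acetyl group para to C2, and no bond of the ring or of that acetyl group changes in this step. Now walk along the chain from O7. O7 links C2 to C1, a vinylic carbon with one hydrogen. C1 is double-bonded to C6, which also bears one hydrogen, and C6 is joined to C3. And C3? It is a ketone carbon, bearing a methyl group and its double bond to O9. The double bond C1-C6 is drawn cis, with O7 and C3 on the same side.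

Which bonds change? The acyl group leaves O7 and arrives at O9: the O7-C2 bond breaks and the O9-C2 bond forms. Four further bonds change along the chain between the two oxygens. C1-O7 rises to a double bond, C6-C1 drops to a single bond, C3-C6 rises to a double bond, and O9-C3 drops to a single bond.

What is new in the product, `CC(=O)c1ccc([C:2](=O)[O:9]/[C:3](C)=[CH:6]\[CH:1]=[O:7])cc1`? The ester oxygen is now O9, on C3, which keeps its methyl group and has its new double bond to C6, drawn cis, with O9 and C1 on the same side. C1 is now an aldehyde carbon, with O7 as its carbonyl oxygen.

Gas phase, electronic energies, barriers from the reactant at its lowest located minimum; the geometries come from B3LYP-D3(BJ)/def2-SVP. The barrier of this step: 18.9 kcal/mol at B3LYP-D3(BJ)/def2-SVP; 18.8 kcal/mol at B3LYP-D3(BJ)/def2-TZVP; the move, -0.1 kcal/mol. Over 160 steps of the class, computed alike, that change has a median of -0.1 kcal/mol; its middle eight tenths run from -0.5 kcal/mol to +0.7 kcal/mol: this step lies inside that span. The class's median move, -0.1 kcal/mol, is small: what counts on a next step of this class computed alike is the allowance: the barrier at B3LYP-D3(BJ)/def2-SVP with the median added came within 0.8 kcal/mol of the barrier at B3LYP-D3(BJ)/def2-TZVP in eight of ten or more of these steps. Held against this step: the sum, 18.8 kcal/mol, lies 0.0 kcal/mol from the barrier at B3LYP-D3(BJ)/def2-TZVP, 18.8 kcal/mol: inside the allowance.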